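Problem. For the step `C/[CH:9]=[C:3](\N)[NH:1][C:8]#N>>[H]/[N:1]=[C:3](\N)[CH:9](C)[C:8]#N`, in which a cyano group changes its place within one molecule, what are the barrier and the reaction energy? The convention of the answer: the level is B3LYP-D3/TZVP in the gas phase and the energies are given in electronic energy, unless something else is named; a barrier is counted from the reactant as the data set optimised it on its own. The RGD1 data set reports no path followed from this saddle point at a DFT level; it assigned the saddle point to this reaction with a trained classifier; the energies, at B3LYP-D3/TZVP, are the set's own, and the bond orders and charges are ours, at B3LYP-D3(BJ)/def2-SVP on the set's geometries.

Solution. Read the two drawn structures side by side. In the reactant `C/[CH:9]=[C:3](\N)[NH:1][C:8]#N` the nitrogen N1 bears a hydrogen and the cyano carbon C8, and it is singly bonded to C3. C3 also bears an amino group and is doubly bonded to C9, which carries a methyl group and a hydrogen. In the product `[H]/[N:1]=[C:3](\N)[CH:9](C)[C:8]#N` the cyano group stands on C9, now a saturated carbon, and N1 keeps its hydrogen as an imine nitrogen. Four bonds therefore differ between the pictures. C9-C8 forms. N1-C8 breaks. N1-C3 rises to a double bond. C3-C9 drops to a single bond. The atoms N1, C3, C9 and C8 make up a ring of four at the transition state, with C8 bridging the two outer atoms of the three-atom chain.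

What kind of saddle point, and how high? The forecaster pictured a tight, bridged arrangement in which the cyano group would behave partly like a departing cyanide over a positively charged frame. It reasoned that the two nitrogens on C3 should push electron density toward C9 and should steady the positive character of the frame. The forecaster thought that this push and pull would bring the barrier beneath that of an unassisted shift of this kind. It reasoned that giving up the enamine conjugation and bridging an sp carbon over two atoms one carbon apart would keep the cost up. Both partial bonds were expected to be long. The forecaster expected the forming bond to be the longer of the two, since it thought the saddle point would lean toward the reactant side and since it judged carbon-carbon bonds intrinsically longer than carbon-nitrogen bonds.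

Now the geometry. The calculation gives C9-C8 at 1.88 Å and N1-C8 at 1.48 Å at the transition state. On the forming bond: the forecast of 2.25 Å for C9-C8 is 0.37 Å longer than the calculated value. On the breaking bond: the forecast of 2.02 Å for N1-C8 is 0.54 Å longer than the calculated value.

The next question is how much bonding stands behind these lengths, and here by bond order is meant the Wiberg bond order in the IAO basis, by charge the IAO charge, at B3LYP-D3(BJ)/def2-SVP on the data set's geometries. The calculation gives a C9-C8 bond order of 0.53 at the transition state and an N1-C8 bond order of 0.87. For the two bonds of the chain it gives an N1-C3 bond order of 1.36 and a C3-C9 bond order of 1.13. On each bond's share of its change: C9-C8 stands at 51% of its change in bond order, and N1-C8 stands at 27% of its change in bond order. On the position of the transition state: on average the two forming and breaking bonds stand at 39% of their change in bond order, and the saddle point is early. The question of a cyanide-like migrating group is one of charge, and the calculation gives a charge of 0.14 e on C8 at the transition state, beside a charge of -0.29 e on N1 and a charge of -0.27 e on C9.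

Then the energies. For the forward direction the calculation gives a barrier in electronic energy at B3LYP-D3/TZVP in the gas phase (above the reactant as the data set optimised it on its own) that comes to 47.9 kcal/mol. On the barrier: the blind forecast of 33.0 kcal/mol for the barrier in electronic energy at B3LYP-D3/TZVP in the gas phase (above the reactant as the data set optimised it on its own) lies 14.9 kcal/mol under the calculated value. Between the two sides the calculation gives a -16.3 kcal/mol reaction energy in electronic energy at B3LYP-D3/TZVP in the gas phase (between the molecules of the two sides, each as the data set optimised it on its own). For the way back it gives a 64.2 kcal/mol reverse barrier in electronic energy at B3LYP-D3/TZVP in the gas phase (above the product as the data set optimised it on its own).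

Answer: a barrier of 47.9 kcal/mol in electronic energy at B3LYP-D3/TZVP in the gas phase (above the reactant as the data set optimised it on its own); a reaction energy of -16.3 kcal/mol in electronic energy at B3LYP-D3/TZVP in the gas phase (between the molecules of the two sides, each as the data set optimised it on its own).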